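Start with what sits where in `N#CC[C:7]#[N+:5][S-:8].CS[CH:1]=[CH2:2]>>CS[C@H:1]1[C:7](CC#N)=[N:5][S:8][CH2:2]1`. The left-hand partner is a chain of three atoms, C7, N5 and S8, with a triple bond from C7 to N5, a formal plus on N5 and a formal minus on S8. C7 carries the one substituent of that chain, a cyanomethyl group: a methylene, then the cyano group, whose own triple bond stands unchanged in the product. S8 carries nothing else. The other partner is a vinyl sulfide: C1 bears one hydrogen and the methylthio group, whose sulfur is bonded directly to C1, and C2 is the methylene end of the double bond. So the chain has C7 and S8 as its ends, and the double bond has C1 and C2 as its ends.

Which end goes to which? The product answers that as drawn: C7 is bonded to C1, the carbon with the sulfur group, and S8 is bonded to C2, the methylene end. C7-C1 forms and S8-C2 forms, in the same step. So three atoms of one partner and two of the other close a ring. The product as drawn holds a five-membered ring, running C1, C7, N5, S8, C2 and back to C1. Inside that ring, C7-N5 is drawn as a double bond and C1-C2 drops to a single bond. N5 and S8 stay joined by their single bond, and the formal charges are gone from the drawing. C1 is now a stereocentre, drawn with one configuration.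

No structure was relaxed in a solvent: each number there rests on single points at the gas-phase geometries and is set against the gas phase; energies are electronic, at B3LYP-D3(BJ)/def2-SVP, the barrier counted from the complex of the two partners; 0.5 kcal/mol or less counts as about the same. The calculation gives this step a barrier of 12.6 kcal/mol in the gas phase. C7 keeps its cyanomethyl group in this step. With the conductor-like model, acetonitrile raises the barrier by 0.5 kcal/mol; toluene raises it by 0.2 kcal/mol: both count as about the same as in the gas phase. C1 keeps its methylthio group in this step. With SMD, acetonitrile raises the barrier by 0.7 kcal/mol; toluene raises it by 0.5 kcal/mol: the second counts as about the same as in the gas phase. Which of the two continuum models is used, the conductor-like one or SMD, moves the barrier by no more than 0.5 kcal/mol for either solvent. By charge is meant the IAO charge. The labelled atoms are, as drawn, C1 and C2 of the vinyl group and C7, N5 and S8 of the three-atom chain: C7-C1 and S8-C2 form, C7-N5 goes from a triple to a double bond, and C1-C2 drops to a single bond. At the transition state the labelled atoms bear about as much charge, signs aside, as at the reactant end of the path. In every 100 steps computed alike whose labelled atoms bear about as much charge, signs aside, at the transition state, acetonitrile in the conductor-like model lowers the barrier in 47, raises it in 18 and leaves it about the same in 35: this step belongs to the 35 with about the same barrier; in SMD acetonitrile raises this step's barrier.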